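I start from the drawing: `FC(F)(F)C1(C(F)(F)F)CC[C:9](=[O+:1][O-:3])CC1>>FC(F)(F)C1(C(F)(F)F)CC[C:9]2(CC1)[O:3][O:1]2`. The carbocycle has six members. C9 is one of them, and it carries a chain of two oxygens. O1 is bonded to C9 and bears the formal plus charge. O3 is the terminal oxygen and bears the formal minus charge. Both ring neighbours of C9 are methylene groups. The ring carbon opposite C9 bears two trifluoromethyl groups.

Now the right-hand side. C9 is bonded to both oxygens, and O1 and O3 are still bonded to each other. So C9-O3 forms, and C9-O1 drops to a single bond. The product holds a new three-membered ring of one carbon and two oxygens.

The step drawn here, read from left to right, is a closure of a carbonyl oxide to a dioxirane.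

I have three questions. How high is the barrier? What is the reaction energy? How far do those two numbers shift from one level to another?

I fix the setup first. The saddle point and the minima on both sides were optimised once, at B3LYP-D3(BJ)/def2-SVP, in gas phase. Every other level is a single point on those structures. Unless something else is named, barriers are counted from the reactant at its lowest located minimum and given in electronic energy, in the gas phase, at B3LYP-D3(BJ)/def2-SVP.

I begin at the level of the optimisation. The closure costs a barrier of 22.2 kcal/mol at B3LYP-D3(BJ)/def2-SVP in the gas phase, in electronic energy, above the reactant at its lowest located minimum. For the whole step, the calculation arrives at a reaction energy of -21.4 kcal/mol at B3LYP-D3(BJ)/def2-SVP in the gas phase, in electronic energy, between the reactant and the product, each at its lowest located minimum.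

Next I change the basis set alone and take B3LYP-D3(BJ)/def2-TZVP. The saddle point now stands at a barrier of 21.3 kcal/mol at B3LYP-D3(BJ)/def2-TZVP//B3LYP-D3(BJ)/def2-SVP in the gas phase, in electronic energy, above the reactant at its lowest located minimum. The whole step comes to a reaction energy of -19.4 kcal/mol at B3LYP-D3(BJ)/def2-TZVP//B3LYP-D3(BJ)/def2-SVP in the gas phase, in electronic energy, between the reactant and the product, each at its lowest located minimum. As for the shift, going from B3LYP-D3(BJ)/def2-SVP to B3LYP-D3(BJ)/def2-TZVP//B3LYP-D3(BJ)/def2-SVP, in electronic energy in the gas phase, moves the barrier, counted from the reactant at its lowest located minimum, by 0.9 kcal/mol: the two values count as about the same.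

Now I change functional and basis set at once and take M06-2X/6-31G(d). This single point yields a barrier of 22.0 kcal/mol at M06-2X/6-31G(d)//B3LYP-D3(BJ)/def2-SVP in the gas phase, in electronic energy, above the reactant at its lowest located minimum. For the step as a whole, it yields a reaction energy of -30.0 kcal/mol at M06-2X/6-31G(d)//B3LYP-D3(BJ)/def2-SVP in the gas phase, in electronic energy, between the reactant and the product, each at its lowest located minimum. I note the shift: going from B3LYP-D3(BJ)/def2-SVP to M06-2X/6-31G(d)//B3LYP-D3(BJ)/def2-SVP, in electronic energy in the gas phase, moves the barrier, counted from the reactant at its lowest located minimum, by 0.2 kcal/mol: the two values count as about the same.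

I finish with the last single point, where the closure costs a barrier of 22.7 kcal/mol at PBE0-D3(BJ)/def2-TZVP//B3LYP-D3(BJ)/def2-SVP in the gas phase, in electronic energy, above the reactant at its lowest located minimum. The step as a whole comes out at a reaction energy of -23.2 kcal/mol at PBE0-D3(BJ)/def2-TZVP//B3LYP-D3(BJ)/def2-SVP in the gas phase, in electronic energy, between the reactant and the product, each at its lowest located minimum. One shift remains: going from B3LYP-D3(BJ)/def2-SVP to PBE0-D3(BJ)/def2-TZVP//B3LYP-D3(BJ)/def2-SVP, in electronic energy in the gas phase, moves the barrier, counted from the reactant at its lowest located minimum, by 0.5 kcal/mol: the two values count as about the same.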